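Student: In `CC(C)(C)OC(=O)[C:6]1=[CH:1][CH2:2][S:3](=O)(=O)[CH2:8]1>>CC(C)(C)OC(=O)[C:6]([CH:1]=[CH2:2])=[CH2:8].O=[S:3]=O`, what becomes of the bonds C2-S3 and C8-S3?

Tutor: C2-S3 and C8-S3 both break, and S3 leaves the carbon skeleton with its two oxygens. The step drawn here, read from left to right, is a cheletropic loss of sulfur dioxide from a 3-sulfolene to a diene. The left side is one molecule, a five-membered ring of C6, C1, C2, S3 and C8, with a double bond drawn between C6 and C1. S3 is the sulfone sulfur of that ring, joined to two oxygens by double bonds. C6 carries a tert-butyl ester group through the carbonyl carbon, C1 carries one hydrogen, and C2 and C8 are methylene groups on either side of S3. The right side is two molecules. One is sulfur dioxide, with S3 at its centre. The other is an open chain of four carbons in the sequence C8, C6, C1, C2, a diene with the tert-butyl ester group on C6, one of its two inner carbons. C2-C1 rises to a double bond. C6-C8 rises to a double bond. C1-C6 drops to a single bond. C2 and C8 are now the two methylene ends of the diene.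

Both levels are run on one set of geometries, from B3LYP-D3(BJ)/def2-SVP; a reaction energy is the difference between the separate, relaxed molecules of the two sides; the energies are electronic, in the gas phase. The reaction energy of this step is 10.0 kcal/mol at B3LYP-D3(BJ)/def2-SVP, 20.4 kcal/mol at ωB97M-V/def2-TZVP; that is a shift of +10.4 kcal/mol. For this class (493 counted steps), the same change of level shifts the reaction energy by +8.8 kcal/mol in the median, by +7.6 kcal/mol to +10.1 kcal/mol in eight of ten; this step is among those counted and lies over that span. For a further step in this class, add 8.8 kcal/mol to the value at B3LYP-D3(BJ)/def2-SVP, and the result estimates its reaction energy at ωB97M-V/def2-TZVP, with a margin of 1.3 kcal/mol (how far the span above reaches from its median); what the margin covers is the shift's spread among the counted steps, not the error of either level. This step by the rule: 10.0 kcal/mol plus 8.8 kcal/mol comes to 18.8 kcal/mol, where ωB97M-V/def2-TZVP gives 20.4 kcal/mol; 1.6 kcal/mol apart, outside the margin.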